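In `c1cncc([C:9](/[CH:1]=[CH:2]/COC[CH:3]=[CH2:5])=[CH2:8])c1>>c1cncc([C:9]2=[CH:1][C@H:2]3COC[C@H:3]3[CH2:5][CH2:8]2)c1` two bonds have to be made, C2-C3 and C8-C5, and no pair of bonded atoms comes apart. The reactant is one open chain with three carbon-carbon double bonds outside its pyridine ring. C9-C8 and C2-C1 are the two double bonds of a diene, linked through the single bond C1-C9, and C3-C5 is the double bond of a separate alkene. C9 carries the pyridine ring, attached through the ring carbon meta to the ring nitrogen, and C8 is a methylene end. C1 bears one hydrogen. C2 bears one hydrogen and a methylene group, which is joined through the ether oxygen to a second methylene group on C3. C3 bears one hydrogen, and C5 is the other methylene end. As the two new bonds form, C9-C8, C2-C1 and C3-C5 each drop to a single bond, and C1-C9 rises to a double bond. The product has a new six-membered carbon ring of C1, C2, C3, C5, C8 and C9, and a new five-membered ring of C2, C3, the two methylene groups and the ether oxygen. C2 and C3 each bear one hydrogen and belong to both rings, C5 and C8 are now adjacent ring methylene groups, and the new double bond has one hydrogen on C1 and the pyridine ring on C9. The numbers of 53 reactions of our own computing, each, as drawn, an intramolecular Diels-Alder reaction, stand together on a card (a summary in numbers, counted over reactions of one class) of this reaction's class; without exception they start from a triene whose diene and alkene are joined by an ether tether; of each the card counts the path that gives a cis ring fusion. Energies are electronic energies at ωB97M-V/def2-TZVP//B3LYP-D3(BJ)/def2-SVP in the gas phase; a barrier counts from the minimum at the reactant end of the path. The card's median barrier is 22.0 kcal/mol, and eight of ten of its barriers lie between 20.1 kcal/mol and 26.0 kcal/mol. Tried on its own members, each left out in turn, the median of the others misses the calculated barrier by 2.1 kcal/mol on the mean; 68% of these estimates lie within two kcal/mol. Left out in its turn, this reaction is given 22.0 kcal/mol. Calculated, this reaction's barrier is 22.0 kcal/mol. Of the card's barriers eight in ten fill a range, and this one lies inside it. The estimate came out exactly right, to the tenth; the card's mean error is 2.1 kcal/mol. Of the two forming bonds the card counts, in each reaction, the shorter and the longer; at the saddle point, the shorter forming bond (C8-C5 here) measures 2.12 Å to 2.23 Å in eight of ten of the card's reactions, 2.18 Å by the card's estimate and 2.19 Å in the calculation; the longer forming bond (C2-C3 here) measures 2.26 Å to 2.42 Å in eight of ten of the card's reactions, 2.33 Å by the card's estimate and 2.34 Å in the calculation.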